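`C[C:5]1(C)[CH:8]=[CH:4][CH:3]=[C:2](C=O)[S:6]1>>C[C:5](C)=[CH:8]/[CH:4]=[CH:3]\[C:2](C=O)=[S:6]`

`CCO[C:2]1=[CH:3][CH:4]=[CH:8][C:5](C)(C)[S:6]1>>CCO[C:2](/[CH:3]=[CH:4]\[CH:8]=[C:5](C)C)=[S:6]`

One class holds both reactions shown: taken from left to right as drawn, either one is a six-electron ring opening of a 2H-thiopyran, in which the bond from sulfur to the saturated ring carbon breaks, to an open-chain thiocarbonyl compound with a cis middle double bond.

Both reactions have one skeleton on the left-hand side: a six-membered ring of one sulfur and five carbon atoms, with two methyl groups on the saturated carbon. Read round the ring, the atoms are S6, C2, C3, C4, C8 and C5, with the methyl groups on C5. Both right-hand sides are open chains of these atoms, with S6 at one end and C5 at the other. S6-C5 breaks, and no bond forms between atoms that were unconnected on the left-hand side. S6-C2 rises to a double bond, as do C4-C3 and C5-C8. C3-C2 drops to a single bond, and so does C8-C4. The one group that differs stands on C2: in the formyl member it is a formyl group, attached through its carbon, and in the ethoxy member it is an ethoxy group, attached through its oxygen. On the left-hand side of each reaction, C2 is the ring carbon bonded to S6. On the right-hand side, C2 is the thiocarbonyl carbon. On both sides, then, the group sits directly on an atom whose bonds change.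

Which member has the lower, that is the more negative, reaction energy is said only for differences above 1.0 kcal/mol; reactants and products keep the structures optimised at B3LYP-D3(BJ)/def2-SVP, at whichever level their energy is computed; for both members the reaction energy is taken between the reactant and the product, each at its lowest located minimum, right-hand side less left-hand side; gas phase and electronic energy are common to the four reaction energies.

For the reaction energy at B3LYP/def2-SVP the calculation returns 9.6 kcal/mol for the formyl member and -5.0 kcal/mol for the ethoxy member: the ethoxy member is lower in reaction energy by 14.6 kcal/mol.

The formyl member has a reaction energy of 13.5 kcal/mol at B3LYP-D3(BJ)/def2-SVP, the ethoxy member one of -1.3 kcal/mol, so that the ethoxy member lies 14.8 kcal/mol lower.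

Subtracting the formyl member's reaction energy from the ethoxy member's gives the energy of a formal exchange: the ethoxy member's reaction forwards, the formyl member's backwards.

Putting B3LYP-D3(BJ)/def2-SVP in place of B3LYP/def2-SVP shifts the formyl member's reaction energy by +3.9 kcal/mol and the ethoxy member's by +3.7 kcal/mol: the difference goes from -14.6 kcal/mol to -14.8 kcal/mol, a change of 0.2 kcal/mol.

For this class the count runs over 263 pairs, which draw on 242 reactions: a pair's difference changes by a median of 0.3 kcal/mol, against 3.0 kcal/mol for a reaction energy alone, both as sizes; in eight pairs out of ten the change is 1.5 kcal/mol or less; a lower member is named at B3LYP/def2-SVP in 220 pairs; at B3LYP-D3(BJ)/def2-SVP that member stays lower in 215, gives way in none, and the call is too close in 5; this pair is part of that count.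

Given a further pair from this class, carry the difference at B3LYP/def2-SVP over unchanged; eight times out of ten the difference at B3LYP-D3(BJ)/def2-SVP lies within 1.5 kcal/mol of that; in 215 of the 220 ranked pairs the lower member stays the same; the 0.3 kcal/mol of a difference compares with 3.0 kcal/mol for a reaction energy on its own: at least double; the accuracy of either level is not what these counts test.

Carried over unchanged, this pair's difference would be off by 0.2 kcal/mol, within the 1.5 kcal/mol allowed; at B3LYP/def2-SVP as at B3LYP-D3(BJ)/def2-SVP, the lower reaction energy belongs to the ethoxy member.

How often such an estimate holds was counted on some computed cases of the class; for further cases it may hold less often.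

The reaction energies are better taken from ωB97M-V/def2-TZVP, which on the same geometries gives +20.8 kcal/mol for the formyl member and +5.5 kcal/mol for the ethoxy member. In electronic energy the step for the ethoxy member is therefore uphill, not downhill.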